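Start with the pyrone as drawn: `C[Si](C)(C)[c:3]1c(=O)o[cH:8][cH:5][cH:2]1`. The trimethylsilyl group sits on C3, right beside the lactone carbonyl, and C8 is the ring carbon joined to the ring oxygen. These are the two ring carbons that take on new bonds. The alkyne is plain acetylene in one reaction, `[CH:6]#[CH:9]`, and the difluoromethyl alkyne in the other, `FC(F)[C:6]#[CH:9]`. Acetylene adds across the ring to give a bridged lactone: `C[Si](C)(C)[c:3]1c(=O)o[cH:8][cH:5][cH:2]1.[CH:6]#[CH:9]>>C[Si](C)(C)[C@:3]12C(=O)O[C@H:8]([CH:5]=[CH:2]1)[CH:9]=[CH:6]2`. The difluoromethyl alkyne gives the matching product: `C[Si](C)(C)[c:3]1c(=O)o[cH:8][cH:5][cH:2]1.FC(F)[C:6]#[CH:9]>>C[Si](C)(C)[C@@:3]12C(=O)O[C@@H:8]([CH:5]=[CH:2]1)[CH:9]=[C:6]2C(F)F`. Two bonds form, C3-C6 and C8-C9. The one difference between the reactions is the group on C6, hydrogen in one member and difluoromethyl in the other. That group stands directly on an atom that gains a bond, and that atom bonds to the silyl-bearing C3.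

The forecaster reasoned that the pyrone should behave mostly as a donor toward an electron-poor alkyne. It expected the difluoromethyl group to pull density out of the triple bond and lower its empty orbital. It reasoned that C9 should become the more electrophilic end and that C8 should bond to it, mistaking C8 for the more nucleophilic end of the pyrone, which is in fact C3. Against this, the forecaster expected some penalty from bringing the difluoromethyl group close to the trimethylsilyl group across the forming C3-C6 bond. The forecaster concluded that the electronic effect should outweigh that penalty and that the difluoromethyl member should have the lower barrier. It guessed a size for that gap too.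

Energies are given in electronic energy at ωB97M-V/def2-TZVP//B3LYP-D3(BJ)/def2-SVP in the gas phase, unless something else is named, and a barrier is counted from the separated molecules. The blind forecast that the difluoromethyl member would have the lower barrier holds: the barrier in electronic energy above the separated molecules at ωB97M-V/def2-TZVP//B3LYP-D3(BJ)/def2-SVP in the gas phase for the difluoromethyl member, 22.0 kcal/mol, is lower than that for the hydrogen member, 23.7 kcal/mol. On the size of the gap, the blind forecast of 2.0 kcal/mol for the gap by which the difluoromethyl member would lie below the other, both barriers taken in electronic energy above the separated molecules at ωB97M-V/def2-TZVP//B3LYP-D3(BJ)/def2-SVP in the gas phase, came out 0.3 kcal/mol too large, which counts as a hit. In the calculation, with the group on C6 as the one change, the barrier in electronic energy above the separated molecules at ωB97M-V/def2-TZVP//B3LYP-D3(BJ)/def2-SVP in the gas phase of the difluoromethyl member lies 1.7 kcal/mol below that of the hydrogen member.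

Now to the two transition states. Charges are IAO charges and bond orders are Wiberg bond orders in the IAO basis, at B3LYP-D3(BJ)/def2-SVP. The transition state is early in both members. The bond to ask about is C3-C6, at the carbon with the changed group, and beside it C8-C9 at the other end of the alkyne; here the two members are about the same in the share of its change in bond order that C3-C6 has made, the share of its change in bond order that C8-C9 has made, the charge on C3 and the charge on C8, all at the transition state. Back on the carbon that carries the changed group, the charge on C6 at the transition state of the hydrogen member, -0.17 e, is more negative than that at the transition state of the difluoromethyl member, -0.07 e. On the other alkyne carbon the hydrogen member shows -0.20 e on C9 at the transition state of the hydrogen member, and the difluoromethyl member shows -0.18 e on C9 at the transition state of the difluoromethyl member.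

Each step ends at its bridged lactone, and for these end points the reaction energy in electronic energy between the separate, relaxed molecules of the two sides at ωB97M-V/def2-TZVP//B3LYP-D3(BJ)/def2-SVP in the gas phase for the difluoromethyl member, -39.4 kcal/mol, is lower than that for the hydrogen member, -36.4 kcal/mol. Last come the barriers from the method that built the geometries: the barrier in electronic energy above the separated molecules at B3LYP-D3(BJ)/def2-SVP in the gas phase for the difluoromethyl member, 16.1 kcal/mol, is lower than that for the hydrogen member, 19.4 kcal/mol.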